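Begin at the methoxy group on the far end of `COc1c[cH:5][c:7](-[c:2]2[c:4]([CH3:1])nn(-c3ccccc3)[c:8]2[O:6]C)[c:9](OC)c1`, compound P, and we can walk toward your question: which of this pair turns over the lower barrier? That methoxy group sits on a benzene ring, on the carbon opposite C7. From C7 the bond C2-C7 runs to a pyrazole ring, and the nitrogen beside C8 carries a phenyl ring. That bond is the moving part. Now take `C[O:14][c:21]1ccc[c:19]([O:20]C)[c:11]1-[c:13]1[c:16]([N:12]2CCNC[CH2:10]2)ccc[cH:18]1`, compound Q. Start at the nitrogen of the piperazine ring opposite N12, go round to N12, step onto C16 of a benzene ring, and move on to C13. The bond C11-C13 leads from there to another benzene ring, and it is the moving part here. In each the step is a biaryl-type turn through the plane. Both axes have a benzene ring at one end. At the other end compound P has the pyrazole and compound Q has a benzene ring, and compound P carries one methoxy group on each ring flanking the axis, while compound Q carries both on a single ring. The molecules differ in more than the groups beside the axis. Here is where the numbers come from. The source of the energies and coordinates is OrbMol v2 (a neural network potential).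

Read compound P first. C7 sits between C5 and C9, and C2 sits between C4 and C8. Next to the axis of compound P, C4 bears a methyl group, C8 bears a methoxy group, C9 bears a methoxy group and C5 bears a hydrogen. The methyl group on C4 carries H1, and C5 carries H5. At the transition state C4 of compound P faces C5 and C8 faces C9. The twist of one ring against the other of compound P moves from about 55° through 1° in the transition structure to about 55°. At the transition state, where C4 of compound P meets C5, H1···H5 is down to 2.02 Å. C8-O6 of compound P turns as well on the way. Now the energies enter. The zero is the first minimum, in gas-phase electronic energy. The profile presents a 9.6 kcal/mol barrier for compound P. Each barrier comes from one starting conformer only. The end of compound P lies 1.3 kcal/mol above the start. Keep one note in mind about all these values. The potential imitates ωB97M-V in def2-TZVPD.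

Read compound Q the same way. C11 sits between C19 and C21, and C13 sits between C16 and C18. Of the four atoms beside the axis of compound Q, C21 bears a methoxy group, C19 bears a methoxy group, C16 bears a nitrogen substituent and C18 bears a hydrogen. Going through the plane brings C21 of compound Q past C18 and C19 past C16. In the form it leaves the twist of one ring against the other of compound Q is about 70°, at the saddle point 15°, in the form it reaches about 60°. O14 belongs to the methoxy group on C21 and O20 to the one on C19, while H18 sits on C18 and H10 on C10, the piperazine carbon bonded to N12. At the transition state, where C21 of compound Q meets C18, O14···H18 is down to 2.06 Å. Where C19 of compound Q passes C16, O20···H10 closes to 2.49 Å at the saddle point. The geometry at the axis comes next. The torsion C21-C11-C13-C16 of compound Q measures 164° at the saddle point. The angle C21-C11-C13 of compound Q goes from 121° in the form it leaves to 120° at the transition state and to 122° in the form it reaches. Two side groups join in. A turn about O14-C21 of compound Q comes with the motion, and C16-N12 of compound Q turns as well on the way. The profile reaches a saddle point 31.5 kcal/mol above the start for compound Q, and the step of compound Q ends 2.5 kcal/mol above its start. The same profile gives a return barrier of compound Q of 29.0 kcal/mol. Each path here runs from the form it leaves to the form it reaches. A single transition state was computed for each molecule, and more may exist. Now your question has its answer. Compound P passes over a barrier 21.9 kcal/mol lower than that of compound Q.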